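`CC(C)[CH2:1][C:6]1([N+:8](=[O:7])[O-:4])CCCC1`

Look at C6 first: it is a ring carbon carrying the nitro group, with N8 bonded to it and O4 and O7 on N8. The neighbouring carbon, C1, is a methylene that bears an isopropyl group and holds H1. The ring as drawn has five carbons. The step as drawn: `CC(C)[CH2:1][C:6]1([N+:8](=[O:7])[O-:4])CCCC1>>CC(C)[CH:1]=[C:6]1CCCC1.[N:8](=[O:7])[OH:4]`.

As drawn, from left to right, this step is a five-centre loss of nitrous acid from a nitroalkane.

Reading across the arrow, H1-O4 forms, H1-C1 breaks and C6-N8 breaks. C1-C6 rises to a double bond. That leaves plenty open. How stretched are the three bonds at the saddle point? How far has each one come? What do the two bonds to H1 do relative to each other?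

The charges are IAO charges and the bond orders are of Wiberg's kind, in the IAO basis, at B3LYP-D3(BJ)/def2-SVP. The path starts with H1-C1 measuring 1.10 Å at the reactant end of the path and C6-N8 measuring 1.55 Å. The optimised structure then has lengths of 1.33 Å for H1-O4 and 1.30 Å for H1-C1 and 2.39 Å for C6-N8 at the transition state. Now the progress of each bond. H1-O4 stands at 46% of its change in bond order, and H1-C1 stands at 52% of its change in bond order. For the bond to the nitro group, C6-N8 stands at 81% of its change in bond order. Setting these side by side, at the transition state, C6-N8 is further along than H1-O4, and C6-N8 is further along than H1-C1 at the transition state. For the two bonds to H1, along the path H1-C1 and H1-O4 change together.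

Which motion carries the imaginary mode? The saddle point has a single imaginary frequency of 1009i cm-1. Of the stretching of the three forming and breaking bonds in the imaginary mode, H1-O4 makes up 52%, and of the stretching of the three forming and breaking bonds in the imaginary mode, C6-N8 makes up 0%.

What happens to the charge on the nitrogen? It runs from 0.54 e on N8 at the reactant end of the path to 0.24 e on N8 at the transition state. The migrating hydrogen goes from 0.13 e on H1 at the reactant end of the path to 0.27 e on H1 at the transition state.

Where does this structure lie between the two ends? The saddle point is central, and on average the three forming and breaking bonds stand at 60% of their change in bond order at the transition state. Is there an intermediate to worry about? The path runs in one stage.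

Now the energy, and for everything here, unless something else is named, barriers are counted from the minimum at the reactant end of the path and given in electronic energy, in the gas phase, at ωB97X-D/def2-TZVP//B3LYP-D3(BJ)/def2-SVP. How high is the climb? The calculation gives a 43.5 kcal/mol barrier at ωB97X-D/def2-TZVP//B3LYP-D3(BJ)/def2-SVP in the gas phase, in electronic energy, above the minimum at the reactant end of the path. And where does the step end? The alkene and nitrous acid finish with a 14.6 kcal/mol reaction energy at ωB97X-D/def2-TZVP//B3LYP-D3(BJ)/def2-SVP in the gas phase, in electronic energy, between the minima at the two ends of the path.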